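Let me work this through. I start at the reactant end, with every bond as drawn. The reaction is `C[N-:2][N+:8]#[C:5]c1ccc(F)cc1.CC(=O)[C:4]#[CH:1]>>CC(=O)[c:4]1[c:5](-c2ccc(F)cc2)[n:8][n:2](C)[cH:1]1`.

I read the left side molecule by molecule. One reactant is `C[N-:2][N+:8]#[C:5]c1ccc(F)cc1`. A methyl group is bonded to N2, and N2 carries the formal negative charge. N2 is bonded to N8, which carries the formal positive charge. N8 is triple-bonded to C5. C5 bears the fluorophenyl ring. The other reactant is `CC(=O)[C:4]#[CH:1]`. C1 is the terminal carbon and carries a hydrogen. C4 is triple-bonded to C1 and bears the acetyl group.

Now the right side, `CC(=O)[c:4]1[c:5](-c2ccc(F)cc2)[n:8][n:2](C)[cH:1]1`. I find a ring of five atoms: N2, N8, C5, C4 and C1. Two bonds must form to close it: C5-C4 and N2-C1. N8-N2, C5-N8 and C4-C1 all remain as bonds inside the new ring. No bond breaks as drawn. The fluorophenyl ring stays on C5. The acetyl group stays on C4. The methyl group stays on N2. C1 keeps its hydrogen. I commit to that reading of the atoms.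

The step drawn here, read from left to right, is a 1,3-dipolar cycloaddition of a nitrile imine to an alkyne.

I turn to the path now, and I fix my terms for it. The level is B3LYP-D3(BJ)/def2-SVP in the gas phase and the energies are given in electronic energy, unless something else is named; a barrier is counted from the complex of the two partners. Bond orders are Wiberg bond orders in the IAO basis.

Where does the transition state lie? The transition state is reached at 20% of the stretch of the path in which the bonds change.

How high is the barrier? The calculation gives a barrier in electronic energy above the complex of the two partners at B3LYP-D3(BJ)/def2-SVP in the gas phase that comes to 5.7 kcal/mol. Right beside it stands a barrier in electronic energy above the complex of the two partners at ωB97M-V/def2-TZVP//B3LYP-D3(BJ)/def2-SVP in the gas phase that comes to 7.4 kcal/mol.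

And how early or late is this transition state? Early or late is judged here by the bond orders: on average the two forming bonds have come 14% of their way at the transition state (early under 40%, late over 60%), which makes it early; the place on the way, in per cent of the stretch, is a second measure. The path runs in one stage.

I take that as settled and walk on along the path. The atoms to look at are C5 and C4, and N2 and C1. How far apart do these two pairs stand at the next point I take? 26% into the stretch of the path in which the bonds change, the electronic energy at B3LYP-D3(BJ)/def2-SVP in the gas phase stands at 5.3 kcal/mol above the complex of the two partners; C5-C4 is 2.49 Å long (bond order 0.19), N2-C1 is 2.11 Å long (0.34).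

I stay with the same two pairs. What are C5-C4 and N2-C1 at the point I take next? 74% into that stretch the energy stands at -49.7 kcal/mol; C5-C4 is 1.85 Å long (bond order 0.88), N2-C1 is 1.49 Å long (1.05).

From the point at 74% of that stretch the energy has 59.3 kcal/mol yet to fall to the minimum at the product end of the path. The computed step carries a -109.0 kcal/mol reaction energy in electronic energy between the minima at the two ends of the path at B3LYP-D3(BJ)/def2-SVP in the gas phase.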